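You asked which bonds form and break here, and this is the step: `CC(=O)O[C@@H]1OC(=O)[C@@](Cc2ccccc2)([C:1](C)=[O:4])[C@@H]1C.[FeH2:8]<-1<-2(<-[C-]#[O+])<-[P:7](C)(C)CC[NH:5]1CC[P:2]2(C)C>>CC(=O)O[C@@H]1OC(=O)[C@@](Cc2ccccc2)([C@@H:1](C)[O-:4])[C@@H]1C.[FeH+:8]<-1<-2(<-[C-]#[O+])<-[NH:5](CC[P:2]1(C)C)CC[P:7]2(C)C`. By the drawing, C1-H8a forms, and Fe8-H8a breaks. As drawn, the step is a hydride transfer from iron to a carbonyl carbon, which gives an ion pair. Start with the organic partner, a five-membered lactone ring. Its ring carbon next to the lactone carbonyl carries a benzyl group and an acetyl group, and the acetyl carbonyl is C1=O4. Further round the ring sit a methyl group and an acetoxy group. The source of energies and coordinates is OrbMol v2, a neural network potential. Now turn to the metal partner, where Fe8 holds H8b and H8a, and N5 bears H5. The ligands of Fe8 at the start include carbon monoxide and an amine pincer with two dimethylphosphino arms. N5, P2 and P7 all sit on Fe8, and ethylene chains link N5 to each phosphorus. In the drawn end, O4 bears a negative charge, Fe8 bears a positive one, and H8b stays on Fe8.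

The drawing leaves some questions open. Which spin state does the iron complex take? The complex was taken as a singlet throughout. Do the two partners begin apart? At the start the two molecules make up one complex. Bond lengths at the start and the end are left out, as too few were checked.

Track the moving hydrogen next. At the transition state C1-H8a comes to 1.62 Å, and Fe8-H8a is 1.68 Å in the transition state. Then look at the carbonyl oxygen and its neighbour on nitrogen. O4-C1 is 1.24 Å at the saddle point, and O4···H5 is 1.76 Å in the transition structure. N5-H5 is 1.03 Å in the transition structure. Around the iron, three contacts stay in place. Fe8-H8b comes to 1.53 Å in the transition state. At the saddle point Fe8-P2 measures 2.20 Å, and Fe8-P7 comes to 2.21 Å at the saddle point.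

Where does O4 finish once it carries the charge? The step ends at an ion pair, in which O4 is held by H5 on N5. Does H8a let go of Fe8 entirely? Though it is not drawn, at the end H8a is still held by Fe8 as well.

Now for the energies. OrbMol v2 approximates ωB97M-V/def2-TZVPD, and a small network taught at that level on similar steps corrected its electronic energies. Zero-point energy is not part of the electronic energies, and a hydrogen moves in this step. The measure is gas-phase electronic energy, from the first minimum. This step has an activation barrier of 8.5 kcal/mol. The barrier counts from a single arrangement and conformer of the partners, and a lower one may exist. The second minimum sits 3.9 kcal/mol above the first, and the ion pair faces 4.6 kcal/mol for the reverse step. The earlier and later steps of the cycle were left out.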